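Notes on this step, for later. The reaction as drawn: `[NH2+:4]([C@@](CCc1nc(-c2cc(C(F)(F)F)cc(C(F)(F)F)c2)co1)([O-:1])OCC(F)(F)F)CCC.[c:8]1(cccc[nH:3]1)=[O:7]>>FC(F)(F)c1cc(cc(c1)C(F)(F)F)-c1coc(CC[C@@](OCC(F)(F)F)([OH:1])[NH:4]CCC)n1.c1cc[n:3][c:8](c1)[OH:7]`. In the substrate, one tetrahedral carbon carries four groups: O1 with a negative formal charge, N4 with a positive formal charge, a trifluoroethoxy group, and a two-carbon chain out to a five-membered ring holding nitrogen and oxygen. That ring bears a phenyl ring with two trifluoromethyl groups. N4 also carries a propyl group and H4. In the pyridone, N3 carries H3, and its neighbour C8 bears O7 as a drawn double bond.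

O1 and N4 sit on the same carbon; N3 and O7 sit on the same carbon, C8. Each partner brings two reacting atoms one carbon apart.

The step is a proton relay through 2-pyridone which converts a zwitterionic tetrahedral adduct into the neutral form.

Two bonds form, O1-H3 and H4-O7, and two break, N4-H4 and N3-H3. The substrate gives up H4 at N4 and takes H3 at O1; the pyridone gives up H3 at N3 and takes H4 at O7. O7-C8 becomes single. In the product, both formal charges on the substrate's atoms are gone, and C8 carries a hydroxyl group.

What is open: at the saddle point, which of the two new bonds is the longer? Which of the two old ones? What bond order does O7-C8 have there? What is the barrier, and where does the step end?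

The bond orders are of Wiberg's kind, taken from GFN2-xTB.

In the reactants the calculation gives N4-H4 measuring 1.05 Å at the reactant end and N3-H3 measuring 1.05 Å at the start of the path. On the new bonds, H4-O7 at the transition state, 1.45 Å, is longer than O1-H3, 1.14 Å. On the old ones, N3-H3 at the saddle point, 1.36 Å, is longer than N4-H4, 1.12 Å.

The new bonds carry an O1-H3 bond order of 0.52 at the saddle and an H4-O7 bond order of 0.22. The old bonds carry an N4-H4 bond order of 0.66 and an N3-H3 bond order of 0.35. The ring carbonyl shows an O7-C8 bond order of 1.37.

The product side has O1-H3 at 0.99 Å at the end of the path and H4-O7 measuring 1.00 Å at the path's product end.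

Now the energies. Gas-phase electronic energy is meant, measured from the starting minimum, where nothing else is named; at the reactant end the molecules lie together as a single complex.

The neural network potential OrbMol v2 provided both geometries and energies.

The climb to the saddle point comes out as a 4.5 kcal/mol barrier. The path began from a single starting conformer.

For the step as a whole, the calculation finds a -2.5 kcal/mol reaction energy, from one end of the path to the other, with the products together as one complex. The potential imitates ωB97M-V in def2-TZVPD. To match DFT on steps of this kind, the energy of the saddle point was lowered by three tenths of a kcal/mol.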